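Notes to self on the step `[H]/N=[C:2](/N)[N:9](N)C[CH:5]=[O:4]>>[H]/N=[C:2](/N)[O:4][C@H:5]1C[N:9]1N`. Start with what is drawn. N9 is a fully substituted nitrogen: it carries an amino group, the amidine carbon C2 and a methylene group. That methylene links N9 to the aldehyde carbon C5, which bears the carbonyl oxygen O4. C2 itself holds an imine nitrogen and a second amino group. In the product `[H]/N=[C:2](/N)[O:4][C@H:5]1C[N:9]1N` the nitrogen N9, the methylene carbon and C5 make up a three-membered ring, and the amidine unit hangs on O4.

The bookkeeping of bonds is short. N9-C5 forms and closes the small ring. C2-O4 forms. N9-C2 breaks. C5-O4 drops to a single bond. The reacting atoms C2, N9, C5 and O4 form a ring of four atoms at the transition state.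

What would one expect from the structures alone? The forecaster reasoned that the lone pair on N9 could still reach C5 through the short tether. Attack of N9 on C5 was therefore expected to be the opening event. The forecaster pictured negative character building on O4, which would then swing onto C2 and push N9 off the amidine carbon. It reasoned that ring closure would come as one stage and that the transfer of C2 from nitrogen to oxygen would come as a second stage. The forecaster argued that the system should be committed only once the old bond at C2 was largely gone and the oxygen was close to bonded, so the transition state should sit late. For the height, the forecaster thought that a four-centre exchange ending in a small ring should cost clearly more than an ordinary carbonyl addition.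

Now along the path, from the reactant end. Two conventions before any number: by bond order is meant the Wiberg bond order in the IAO basis, and the level is B3LYP-D3(BJ)/def2-SVP in the gas phase and the energies are given in electronic energy, unless something else is named; a barrier is counted from the minimum at the reactant end of the path.

Where do the three main bonds stand at the start of the stretch? In the calculation, at 2% of the stretch of the path in which the bonds change the electronic energy at B3LYP-D3(BJ)/def2-SVP in the gas phase is 21.5 kcal/mol above the minimum at the reactant end of the path, with N9-C5 at 2.12 Å (bond order 0.12), C2-O4 at 2.58 Å (0.01), N9-C2 at 1.42 Å (1.02).

Next thing to look at is the top, and in particular how C2 sits between its old partner N9 and its new partner O4 there. Here at 65% of that stretch the energy is 70.0 kcal/mol, with N9-C5 at 1.49 Å (bond order 0.83), C2-O4 at 1.85 Å (0.42), N9-C2 at 1.79 Å (0.52). As for its position, the transition state comes at 65% of the stretch of the path in which the bonds change.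

That top of the path corresponds to a 70.0 kcal/mol barrier in electronic energy above the minimum at the reactant end of the path at B3LYP-D3(BJ)/def2-SVP in the gas phase. A single-point check on the same geometries returns a 68.4 kcal/mol barrier in electronic energy above the minimum at the reactant end of the path at ωB97M-V/def2-TZVP//B3LYP-D3(BJ)/def2-SVP in the gas phase.

How do the bonds line up in time? For the ring-closing bond, N9-C5 reaches half of its change at 38% of the stretch of the path in which the bonds change. For the bond being given up, N9-C2 reaches half of its change at 64% of that stretch. For the new bond to oxygen, C2-O4 reaches half of its change at 69% of that stretch. On the two bonds at nitrogen, along the path N9-C5 changes before N9-C2.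

Now the scorecard, item by item. Sequence: the blind forecast that N9-C5 would change before C2-O4 along the path holds: along the path N9-C5 changes before C2-O4. The forecast that the transition state would be late holds: judged by how far the bond changes have come, the transition state is late. On the number of stages, the forecast that the path would run in two stages does not hold: the path runs in one stage. And the height of the climb, for the record: the blind forecast of 42.0 kcal/mol for the barrier in electronic energy above the minimum at the reactant end of the path at B3LYP-D3(BJ)/def2-SVP in the gas phase came out 28.0 kcal/mol too low.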